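Which bonds have to be made and broken in `COC(=O)C[N+:8](=[CH2:5])[O-:6].C/[CH:2]=[CH:3]/C=O>>COC(=O)C[N:8]1[CH2:5][C@H:3](C=O)[C@@H:2](C)[O:6]1`, and how large is the barrier of this step?

As drawn, from left to right, this step is a 1,3-dipolar cycloaddition of a nitrone to an alkene.

C5-C3 and O6-C2 are the two bonds to be made, and no bond is drawn as breaking outright. C5-N8 drops to a single bond, and C3-C2 drops to a single bond as well. N8-O6 is drawn as a single bond on both sides. The nitrone `[CH2:5]=[N+:8]([O-:6])CC(=O)OC` carries its three reacting atoms in a row: C5, N8 and O6. C5 is a methylene end with two hydrogens, doubly bonded to N8. N8 bears the formal positive charge and, as its third substituent, a methylene arm that ends in a methyl ester. O6 is the terminal oxygen, singly bonded to N8, and it bears the formal negative charge. The alkene `C/[CH:2]=[CH:3]/C=O` is an aldehyde with its carbon-carbon double bond drawn trans: C2 bears a methyl group and a hydrogen, and C3 bears a formyl group and a hydrogen. C5 attaches to the carbon that holds the formyl group, and O6 attaches to the carbon that holds the methyl group. The ester group and the formyl group are drawn unchanged on the two sides. At the saddle point the reacting atoms form a ring of five atoms, and the shape of the transition state is exo, with the formyl group s-trans to the reacting C3-C2 double bond. The product `COC(=O)C[N:8]1[CH2:5][C@H:3](C=O)[C@@H:2](C)[O:6]1` has a new five-membered ring of N8, C5, C3, C2 and O6; the formal charges on N8 and O6 are gone, and C3 and C2 are drawn as stereocentres.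

On geometries from B3LYP-D3(BJ)/def2-SVP throughout: electronic energies in the gas phase, with barriers from the separated molecules. Between B3LYP-D3(BJ)/def2-SVP and B3LYP-D3(BJ)/def2-TZVP this step's barrier moves by +6.7 kcal/mol: from 3.6 kcal/mol to 10.3 kcal/mol. The class's own record, 299 steps computed alike: a median move of +5.5 kcal/mol, eight of ten from +4.3 kcal/mol to +6.6 kcal/mol: this step lies over the upper end of that span. What to allow for on a next step of this class computed alike: 1.2 kcal/mol around the barrier at B3LYP-D3(BJ)/def2-SVP with the class's median added, as in eight of ten or more of these steps. Held against this step: the sum, 9.1 kcal/mol, lies 1.2 kcal/mol from the barrier at B3LYP-D3(BJ)/def2-TZVP, 10.3 kcal/mol: inside the allowance.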